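Which bonds have to be made and broken in `CCc1cccc([C:5]#[N+:9][S-:7])c1.CO[CH:3]=[CH2:2]>>CCc1cccc([C:5]2=[N:9][S:7][CH2:2][C@@H:3]2OC)c1`? Two bonds form, C5-C3 and S7-C2, and no bond breaks outright. Two others stay in place and change their drawn order: C5-N9 is triple in the reactant and double in the product, and C3-C2 drops to a single bond.

What do the two reactants bring to these changes? `CCc1cccc([C:5]#[N+:9][S-:7])c1` holds a chain of three atoms, C5, N9 and S7, with a formal positive charge on N9 and a formal negative charge on S7. C5 carries a benzene ring, and an ethyl group stands meta to C5 on that ring. `[CH2:2]=[CH:3]OC` is an alkene: C3 carries a methoxy group and one hydrogen, and C2 is a methylene end.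

Which end of the chain meets which end of the alkene? The product answers this as drawn. C5 is bonded to C3, the carbon with the methoxy group, and S7 is bonded to C2, the methylene carbon.

What ring results? Counting C5, N9, S7, C2 and C3 gives five ring atoms in `CCc1cccc([C:5]2=[N:9][S:7][CH2:2][C@@H:3]2OC)c1`. S7 has two single bonds in this ring, one to N9 and one to C2, and the formal charges on N9 and S7 are gone. C3 is a stereocentre, bearing hydrogen, the methoxy group, C2 and C5. The ethyl-substituted benzene ring stays on C5 and the methoxy group stays on C3.

How many steps does this take? The reaction as drawn is one step: C5-C3 and S7-C2 form in the same step, and one saddle point separates the reactants from the product. How high is that saddle point?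

Energies are electronic, at B3LYP-D3(BJ)/def2-SVP; the barrier is counted from the complex of the two partners; each number in a solvent rests on single points at the gas-phase geometries and is set against the gas phase; 0.5 kcal/mol or less counts as about the same. The calculation gives this saddle point a barrier of 17.8 kcal/mol in the gas phase. Acetonitrile raises the barrier by 1.1 kcal/mol in the conductor-like model and raises it by 1.0 kcal/mol in SMD. Toluene raises the barrier by 0.5 kcal/mol in the conductor-like model and raises it by 0.6 kcal/mol in SMD: the first counts as about the same as in the gas phase. Of the two solvents in the conductor-like model, acetonitrile gives the higher barrier, by 0.6 kcal/mol.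

By charge is meant the IAO charge. The labelled atoms are, as drawn, C5, N9 and S7 of the three-atom chain and C3 and C2 of the alkene, and at them C5-C3 and S7-C2 form, C5-N9 goes from triple to double, and C3-C2 drops to a single bond. At the transition state the labelled atoms bear about as much charge, signs aside, as at the reactant end of the path. In every 100 steps computed alike whose labelled atoms bear about as much charge, signs aside, at the transition state, acetonitrile in the conductor-like model lowers the barrier in 46, raises it in 18 and leaves it about the same in 36: this step belongs to the 18 with the higher barrier; in SMD acetonitrile raises this step's barrier.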